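What does "the barrier" of the step `CC=[C:2]=[O:7].C[C:5](F)=[C:8]=O>>C/C=[C:2]1\[O:7][C:8](=O)[C@:5]1(C)F` amount to, and how many numbers can correctly stand for it?

C5-C2 forms and C8-O7 forms, and these are the two new bonds. C5-C8 drops to a single bond, and C2-O7 drops to a single bond in the same step. No bond breaks outright: each reactant gives up one double bond. C5, the carbon that bears the methyl group and the fluorine, ends up bonded to both C2 and C8. O7 now bridges C2 and C8. C2 keeps its double bond to the carbon that carries the other methyl group, and C8 keeps its double bond to the unlabelled oxygen. The drawn product therefore holds a four-membered ring of one oxygen and three carbons, and a double bond leaves the ring at two of those carbons. As drawn, from left to right, this step is a [2+2] cycloaddition of two ketenes to a 4-alkylidene beta-lactone (the diketene type).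

How high does the saddle point of this step lie? From which starting point is that height counted? How far does the number move with the level of theory, and how far with the medium around the molecules?

The level is ωB97M-V/def2-TZVP//B3LYP-D3(BJ)/def2-SVP in the gas phase and the energies are given in electronic energy, unless something else is named; a barrier is counted from the separated molecules. For this step the calculation gives a barrier in electronic energy above the separated molecules at ωB97M-V/def2-TZVP//B3LYP-D3(BJ)/def2-SVP in the gas phase that comes to 14.0 kcal/mol.

That count begins with the molecules apart. The path itself begins elsewhere. The same saddle point then carries a barrier in electronic energy above the complex of the two partners at ωB97M-V/def2-TZVP//B3LYP-D3(BJ)/def2-SVP in the gas phase that comes to 17.2 kcal/mol.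

How far apart do the two zeros lie at the level on which the geometries were optimised? Counted from the complex of the two partners the barrier in electronic energy at B3LYP-D3(BJ)/def2-SVP in the gas phase is 5.2 kcal/mol higher than counted from the separated molecules. Keep basis-set superposition in mind: with a double-zeta basis, partners that sit close use each other's basis functions, so the complex and the saddle point both come out a few kcal/mol too low relative to the separated molecules.

Now the level of theory, with every geometry kept as it is. On the geometries optimised at B3LYP-D3(BJ)/def2-SVP, the saddle point's and those of the minima on both sides, the barrier in electronic energy above the separated molecules in the gas phase comes to 10.9 kcal/mol at B3LYP-D3(BJ)/def2-SVP, 14.9 kcal/mol at B3LYP/6-31G(d), 11.5 kcal/mol at M06-2X/6-31G(d), 13.3 kcal/mol at ωB97X-D/def2-SVP and 14.0 kcal/mol at ωB97M-V/def2-TZVP.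

Three of these levels can be set against the geometry's own level. On that comparison, in electronic energy in the gas phase, the change from B3LYP-D3(BJ)/def2-SVP to B3LYP/6-31G(d)//B3LYP-D3(BJ)/def2-SVP raises the barrier, counted from the separated molecules, by 4.0 kcal/mol. Likewise, in electronic energy in the gas phase, the change from B3LYP-D3(BJ)/def2-SVP to M06-2X/6-31G(d)//B3LYP-D3(BJ)/def2-SVP moves the barrier, counted from the separated molecules, by 0.6 kcal/mol, which counts as about the same. And in electronic energy in the gas phase, the change from B3LYP-D3(BJ)/def2-SVP to ωB97X-D/def2-SVP//B3LYP-D3(BJ)/def2-SVP raises the barrier, counted from the separated molecules, by 2.5 kcal/mol.

The medium comes last, with the level of the geometries kept. Going from the gas phase to a conductor-like polarizable continuum model of acetonitrile at B3LYP-D3(BJ)/def2-SVP, in electronic energy, lowers the barrier, counted from the separated molecules, by 3.0 kcal/mol, and going from the gas phase to the SMD (solvation model based on density) continuum model of acetonitrile at B3LYP-D3(BJ)/def2-SVP, in electronic energy, lowers the barrier, counted from the separated molecules, by 3.1 kcal/mol. For the second solvent, going from the gas phase to a conductor-like polarizable continuum model of toluene at B3LYP-D3(BJ)/def2-SVP, in electronic energy, lowers the barrier, counted from the separated molecules, by 1.6 kcal/mol, and going from the gas phase to the SMD (solvation model based on density) continuum model of toluene at B3LYP-D3(BJ)/def2-SVP, in electronic energy, lowers the barrier, counted from the separated molecules, by 1.1 kcal/mol.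

Where does the step lead, once the ring is closed? The path ends with a reaction energy of -40.1 kcal/mol in electronic energy between the minima at the two ends of the path at ωB97M-V/def2-TZVP//B3LYP-D3(BJ)/def2-SVP in the gas phase. The calculation also finds a reaction energy of -36.9 kcal/mol in electronic energy between the minima at the two ends of the path at B3LYP-D3(BJ)/def2-SVP in the gas phase.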